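Let us start with what you can read straight off the drawings. In `COC[N:5]=[N+:3]=[N-:8]` the azide chain runs N5, N3, N8. N5 carries a methoxymethyl group, which puts the oxygen two bonds away from N5. N3, in the middle, bears the formal plus charge, and N8, at the tip of the chain, bears the formal minus charge. In `C[C:7](C)=[CH:4]CC#N` the double bond joins C7 and C4. C7 carries two methyl groups and no hydrogen. C4 carries one hydrogen and a methylene group, and the cyano group sits on that methylene, one atom away from C4.

Now put the two molecules side by side, as the step is drawn: `COC[N:5]=[N+:3]=[N-:8].C[C:7](C)=[CH:4]CC#N>>COC[N:5]1[N:3]=[N:8][C:7](C)(C)[C@H:4]1CC#N`

As drawn, from left to right, this step is a 1,3-dipolar cycloaddition of an azide to an alkene.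

On the right-hand side you see a ring of five atoms: N5, N3, N8, C7 and C4. Two bonds form, N5-C4 and N8-C7. So the nitrogen with the methoxymethyl group ends up on the carbon with the cyanomethyl arm, and the terminal nitrogen ends up on the carbon with the two methyl groups. C4-C7 drops to a single bond, and N5-N3 drops to a single bond too. The methoxymethyl group, the methyl groups and the cyano group stand as drawn on both sides.

Before we walk the path, a word on the conventions: the setting, unless another is named: electronic energy, B3LYP-D3(BJ)/def2-SVP, the gas phase, with a barrier measured from the complex of the two partners. Bond orders are Wiberg bond orders in the IAO basis.

Where on the path does the transition state lie? 41% of the stretch of the path in which the bonds change lies before the transition state. Now keep your eye on N5-C4 and N8-C7: 41% into the stretch of the path in which the bonds change, the electronic energy at B3LYP-D3(BJ)/def2-SVP in the gas phase stands at 19.8 kcal/mol above the complex of the two partners; N5-C4 is 2.18 Å long (bond order 0.30), N8-C7 is 2.15 Å long (0.33).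

How high is the barrier? The calculation gives a 19.8 kcal/mol barrier at B3LYP-D3(BJ)/def2-SVP in the gas phase, in electronic energy, above the complex of the two partners. Beside it stands a 25.6 kcal/mol barrier at ωB97M-V/def2-TZVP//B3LYP-D3(BJ)/def2-SVP in the gas phase, in electronic energy, above the complex of the two partners.

Is this transition state early or late? Early or late is judged here by the bond orders: on average the two forming bonds have come 33% of their way at the transition state (early under 40%, late over 60%), which makes it early; the place on the way, in per cent of the stretch, is a second measure. Along the path the bonds change in one stage.

Then look again at N5-C4 and N8-C7: 97% into the stretch of the path in which the bonds change, the electronic energy at B3LYP-D3(BJ)/def2-SVP in the gas phase stands at 14.2 kcal/mol below the complex of the two partners; N5-C4 is 1.60 Å long (bond order 0.90), N8-C7 is 1.59 Å long (0.90).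

From the point at 97% of that stretch the energy has 11.2 kcal/mol yet to fall to the minimum at the product end of the path. The step comes out with a -25.4 kcal/mol reaction energy at B3LYP-D3(BJ)/def2-SVP in the gas phase, in electronic energy, between the minima at the two ends of the path.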